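What sits on or next to the reacting atoms? In `Br[c:2]1[cH:9][cH:8]o[cH:4]1` the ring oxygen joins C8 and C4, and the bromine stands on C2, next to C4. In `CC(=O)/[CH:7]=[CH:1]/Cl` the acetyl group is on C7 and the chlorine on C1.

Which bonds must change? C8-C7 forms and C4-C1 forms, giving `CC(=O)[C@H:7]1[C@@H:8]2O[C@@H:4]([C:2](Br)=[CH:9]2)[C@@H:1]1Cl`, a bicycle with an oxygen bridge. C9-C2 rises to a double bond, while C7-C1, C8-C9 and C2-C4 drop to single bonds. At the transition state the reacting atoms form a ring of six; its shape is endo, with the enone s-cis.

How high would one put the climb from the structures alone? The forecaster reasoned that the acetyl group makes the alkene a willing partner. It reasoned that the bromine weakens the diene slightly by pulling electron density away. The forecaster thought that the five-membered ring gives up its special stabilisation on addition, so that the barrier should lie above that of a simple diene. The energy released was expected to be small for the same cause, and the forecaster argued that the bicyclic frame and the halogens would trim it further.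

A convention comes before any energy: what follows is electronic energy at ωB97M-V/def2-TZVP on geometries from B3LYP-D3(BJ)/def2-SVP in the gas phase wherever nothing else is named, with each barrier counted from the separated molecules. For this saddle point the calculation gives an 18.1 kcal/mol barrier in electronic energy above the separated molecules at ωB97M-V/def2-TZVP//B3LYP-D3(BJ)/def2-SVP in the gas phase. On the height of the climb, the blind forecast of 18.5 kcal/mol for the barrier in electronic energy above the separated molecules at ωB97M-V/def2-TZVP//B3LYP-D3(BJ)/def2-SVP in the gas phase came out 0.4 kcal/mol too high, which counts as a hit.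

What lies on the product side? The adduct comes with a reaction energy in electronic energy between the separate, relaxed molecules of the two sides at ωB97M-V/def2-TZVP//B3LYP-D3(BJ)/def2-SVP in the gas phase that comes to -15.9 kcal/mol. The blind forecast of -13.0 kcal/mol for the reaction energy in electronic energy between the separate, relaxed molecules of the two sides at ωB97M-V/def2-TZVP//B3LYP-D3(BJ)/def2-SVP in the gas phase came out 2.9 kcal/mol too high.

What do other levels say of the same saddle point? Keeping the structures of the saddle point and of the minima on both sides as B3LYP-D3(BJ)/def2-SVP gave them, the barrier in electronic energy above the separated molecules in the gas phase is 14.1 kcal/mol at B3LYP-D3(BJ)/def2-SVP, 13.2 kcal/mol at B3LYP-D3(BJ)/6-31G(d), 11.1 kcal/mol at PBE0-D3(BJ)/def2-SVP and 18.1 kcal/mol at ωB97M-V/def2-TZVP. Against the level of the geometry itself, in electronic energy in the gas phase, the change from B3LYP-D3(BJ)/def2-SVP to B3LYP-D3(BJ)/6-31G(d)//B3LYP-D3(BJ)/def2-SVP moves the barrier, counted from the separated molecules, by 0.9 kcal/mol, which counts as about the same. For the other functional, in electronic energy in the gas phase, the change from B3LYP-D3(BJ)/def2-SVP to PBE0-D3(BJ)/def2-SVP//B3LYP-D3(BJ)/def2-SVP lowers the barrier, counted from the separated molecules, by 3.0 kcal/mol.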